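Start with the drawing and read it with me: `CC(=O)O[C:3]1=[CH:9]CCC1.FC(F)(F)[C:6](=[O:8])[O:2][OH:7]>>CC(=O)O[C@:3]12CCC[C@H:9]1[O:7]2.FC(F)(F)[C:6]([OH:8])=[O:2]`. On the left you have a five-membered ring with one double bond, between C3 and C9. What sits on those two atoms? C3 carries the oxygen of an acetate group, C9 carries one hydrogen, and the other three ring atoms are methylene groups. Now the partner. C6 bears the trifluoromethyl group and the doubly bonded O8, and it is joined to O2. O2 is joined to O7, and O7 carries H7.

What must change to reach the right-hand side? C3-O7 forms and C9-O7 forms, so a three-membered ring closes on the five-membered one, and C3-C9 drops to a single bond. O7-O2 breaks, O7-H7 breaks and H7-O8 forms. On the partner, O2-C6 rises to a double bond and C6-O8 drops to a single bond.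

The step drawn here, read from left to right, is an epoxidation of an alkene by a peracid (the Prilezhaev reaction).

The saddle point and the minima on both sides were optimised at B3LYP-D3(BJ)/def2-SVP, and every other level you meet here is a single point on those geometries. So what is open? How high is the barrier, and how far does its number differ from one level to another?

The level is B3LYP-D3(BJ)/def2-SVP in the gas phase, the energies are given in electronic energy and a barrier is counted from the separated molecules, unless something else is named. How high, then, does the saddle point stand? The calculation gives a barrier of 1.5 kcal/mol in electronic energy above the separated molecules at B3LYP-D3(BJ)/def2-SVP in the gas phase. For the whole step you have a reaction energy of -57.0 kcal/mol in electronic energy between the separate, relaxed molecules of the two sides at B3LYP-D3(BJ)/def2-SVP in the gas phase.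

What happens with a second basis set? The saddle point now stands at a barrier of 2.7 kcal/mol in electronic energy above the separated molecules at B3LYP-D3(BJ)/def2-TZVP//B3LYP-D3(BJ)/def2-SVP in the gas phase. In electronic energy in the gas phase, the change from B3LYP-D3(BJ)/def2-SVP to B3LYP-D3(BJ)/def2-TZVP//B3LYP-D3(BJ)/def2-SVP raises the barrier, counted from the separated molecules, by 1.2 kcal/mol. The whole step comes out as a reaction energy of -54.2 kcal/mol in electronic energy between the separate, relaxed molecules of the two sides at B3LYP-D3(BJ)/def2-TZVP//B3LYP-D3(BJ)/def2-SVP in the gas phase.

And with a second functional on the original basis set? Here you find a barrier of 5.5 kcal/mol in electronic energy above the separated molecules at PBE0-D3(BJ)/def2-SVP//B3LYP-D3(BJ)/def2-SVP in the gas phase. In electronic energy in the gas phase, the change from B3LYP-D3(BJ)/def2-SVP to PBE0-D3(BJ)/def2-SVP//B3LYP-D3(BJ)/def2-SVP raises the barrier, counted from the separated molecules, by 4.0 kcal/mol. For the whole step this level has a reaction energy of -62.3 kcal/mol in electronic energy between the separate, relaxed molecules of the two sides at PBE0-D3(BJ)/def2-SVP//B3LYP-D3(BJ)/def2-SVP in the gas phase.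

Now go back to the level of the geometry, because there is a second place to count from. Where do you stand if the two molecules already sit side by side? The climb from there is a barrier of 18.1 kcal/mol in electronic energy above the complex of the two partners at B3LYP-D3(BJ)/def2-SVP in the gas phase. Counted from the complex of the two partners the barrier in electronic energy at B3LYP-D3(BJ)/def2-SVP in the gas phase is 16.6 kcal/mol higher than counted from the separated molecules. One caution: in a basis of this size each partner borrows the other's basis functions once the two are close, which lowers the complex and the transition state by a few kcal/mol against the separated molecules (basis-set superposition).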